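As drawn in `C[C:4](=[CH2:2])[CH-:8][N+:1](c1cccnc1)=[CH2:7]>>C[C:4]1=[CH:8][N:1](c2cccnc2)[CH2:7][CH2:2]1`, N1 carries a formal positive charge and a pyridyl group bonded through its carbon meta to the ring nitrogen. N1 is doubly bonded to the methylene end C7 and singly bonded to C8, a carbon with one hydrogen and a formal negative charge. C8 is joined to C4, which bears a methyl group and a double bond to the terminal methylene carbon C2. The reactant is an azomethine ylide: the unit C7, N1, C8 holds both formal charges, and the vinyl unit of C4 and C2 stands on C8. These five atoms make an open chain whose ends are the methylene carbons C7 and C2. The bond C7-C2 forms between these ends. In the same step, N1-C7 drops to a single bond, C8-C4 rises to a double bond, and C4-C2 drops to a single bond. The product holds a new five-membered ring and carries no formal charge. It is a cyclic enamine, with N1 now an amine nitrogen bonded to C8 of the new double bond.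

Of this reaction's class 49 reactions are computed by us and summarised on a card (the numbers of one class's reactions, counted together); each is, as drawn, a 1,5-electrocyclisation of a C-vinyl azomethine ylide; they all start from an N-methyl azomethine ylide with a CH2 end and a 1-substituted vinyl group on its other carbon, or an azomethine ylide with a CH2 end and a prop-1-en-2-yl group on its other carbon and a carbon group on nitrogen. At ωB97M-V/def2-TZVP//B3LYP-D3(BJ)/def2-SVP in the gas phase, all energies are electronic; a barrier counts from the minimum at the reactant end of the path. The card's barriers: median 8.8 kcal/mol; eight in ten from 7.5 kcal/mol to 10.5 kcal/mol. On its own members, one left out at a time, the card's estimate errs by 1.0 kcal/mol on the mean and stays within two kcal/mol for 88% of them. Made without this reaction, the estimate is 8.8 kcal/mol. Computed for this reaction itself, the barrier is 8.2 kcal/mol. The range of eight in ten of the card's barriers has this one inside it. The estimate came out 0.6 kcal/mol too high, a miss smaller than the card's mean error of 1.0 kcal/mol. At the saddle point, C7-C2: between 2.43 Å and 2.54 Å in eight of ten of the card's reactions, 2.50 Å by the card's estimate, 2.52 Å in the calculation.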